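Every claim about this step has to earn its place, and the drawing is the one thing that can be checked with no calculation at all. Begin at the reactant end of the path, where each bond is the one drawn. The step as drawn is `Fc1cc(F)cc([C:9]2=[CH:2][CH2:1]O[CH2:6]2)c1>>Fc1cc(F)cc(-[c:9]2[cH:2][cH:1]o[cH:6]2)c1.[H][H]`. The structure on the left is a five-membered ring of four carbons and one oxygen. C9 and C2 are joined by the ring's double bond, and C9 carries a phenyl ring with two fluorine atoms. C1 and C6 flank the oxygen, and each is a methylene carbon: H1 is bonded to C1 and H6 to C6.

The step drawn here, read from left to right, is a loss of dihydrogen from a five-membered ring (a 1,4-elimination across the ring).

What does the drawing demand? On the right stand the same five ring atoms, now with two double bonds, and a hydrogen molecule. Counting hydrogens settles one matter: the ring gives up exactly two, H1 and H6, and they leave as one molecule. H1-H6 forms. H1-C1 breaks, and C6-H6 breaks. C1-C2 rises to a double bond, C9-C6 rises to a double bond, and C2-C9 drops to a single bond.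

That list names the bonds that differ between the two sides, and there the drawing stops. Three things remain to be established. How high is the barrier? Where along the path does the transition state lie? And do H1-C1 and C6-H6 change together, or one after the other?

Any answer needs its terms fixed. For the energies, the level is B3LYP-D3(BJ)/def2-SVP in the gas phase and the energies are given in electronic energy, unless something else is named; a barrier is counted from the minimum at the reactant end of the path. For the bonds, by bond order is meant the Wiberg bond order in the IAO basis, by charge the IAO charge.

The atoms to watch are H1 and H6. How close do they stand to each other, and what holds each to its carbon? 28% into the stretch of the path in which the bonds change, the electronic energy at B3LYP-D3(BJ)/def2-SVP in the gas phase stands at 48.5 kcal/mol above the minimum at the reactant end of the path; H1-H6 is 1.21 Å long (bond order 0.26), H1-C1 is 1.42 Å long (0.61), C6-H6 is 1.40 Å long (0.63).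

The next thing to pin down is the top of the path. Where does it lie? The transition state comes at 37% of the stretch of the path in which the bonds change. A place on the path is one measure, and the bond changes are another. Judged by how far the bond changes have come, the transition state is central.

How high is that top? The climb comes out as a barrier of 51.3 kcal/mol in electronic energy above the minimum at the reactant end of the path at B3LYP-D3(BJ)/def2-SVP in the gas phase. Beside it stands a barrier of 54.1 kcal/mol in electronic energy above the minimum at the reactant end of the path at ωB97M-V/def2-TZVP//B3LYP-D3(BJ)/def2-SVP in the gas phase.

Now the open question of timing, which concerns the two carbon-hydrogen bonds that break. Along the path H1-C1 and C6-H6 change together. A claim like that wants a number for each bond: H1-C1 is half changed at 37% of the stretch of the path in which the bonds change, and C6-H6 is half changed at 38% of that stretch.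

One more look is needed, at the hydrogen pair near the close of the stretch and at what still ties each hydrogen to its carbon. 97% into the stretch of the path in which the bonds change, the electronic energy at B3LYP-D3(BJ)/def2-SVP in the gas phase stands at 24.5 kcal/mol above the minimum at the reactant end of the path; H1-H6 is 0.77 Å long (bond order 0.93), H1-C1 is 2.12 Å long (0.05), C6-H6 is 2.09 Å long (0.05). The point at 97% of that stretch is not the path's end: its energy stands 12.1 kcal/mol above the minimum at the product end of the path. The calculation gives a 12.4 kcal/mol reaction energy in electronic energy between the minima at the two ends of the path at B3LYP-D3(BJ)/def2-SVP in the gas phase.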